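I start with what is drawn. The reactant is `C/[N:6]=[N:2]/[C:8](C)=[O:7]`. N6 carries a methyl group and is doubly bonded to N2. N2 is singly bonded to C8. C8 carries the other methyl group and the carbonyl oxygen O7. The chain runs N6, N2, C8, O7, and its two ends are N6 and O7.

The product is `C[n:6]1[o:7][c:8](C)[n:2]1`. There N6 and O7 are joined, so the chain has become a ring of four atoms. N6-O7 forms. That is the only new bond, and nothing breaks. The methyl groups stay where they were.

What would one say from the drawings alone? The forecaster reasoned that the ends of a conjugated chain close onto each other in a single event. It expected one saddle point and nothing to rest at in between. The forecaster thought the small ring of nitrogen, oxygen and carbon would be costly to build. It reasoned that the new nitrogen-oxygen bond would be weak, since two atoms rich in lone pairs are pushed against each other. The forecaster judged that the open chain would give up its conjugation. The closure should therefore cost a great deal of energy, and the forecaster expected the saddle point to look like the ring product. The barrier should lie beyond that of ordinary pericyclic reactions.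

Now I walk the path. I fix my conventions before any energy: the level is B3LYP-D3(BJ)/def2-SVP in the gas phase and the energies are given in electronic energy, unless something else is named; a barrier is counted from the minimum at the reactant end of the path. I will also be reading bond orders, and by bond order is meant the Wiberg bond order in the IAO basis, by charge the IAO charge.

I watch one distance, the gap between the chain ends. I pick a point in the opening part of the stretch and look at N6 and O7 there: 25% into the stretch of the path in which the bonds change, the electronic energy at B3LYP-D3(BJ)/def2-SVP in the gas phase stands at 31.8 kcal/mol above the minimum at the reactant end of the path; N6-O7 is 2.29 Å long (bond order 0.09).

Where is the top? I keep my eye on the same pair of atoms and ask for the summit's place: the transition state comes at 67% of the stretch of the path in which the bonds change. How high is it? The path's own summit gives a barrier in electronic energy above the minimum at the reactant end of the path at B3LYP-D3(BJ)/def2-SVP in the gas phase that comes to 52.7 kcal/mol. On the same geometries, the second method returns a barrier in electronic energy above the minimum at the reactant end of the path at ωB97M-V/def2-TZVP//B3LYP-D3(BJ)/def2-SVP in the gas phase that comes to 55.0 kcal/mol.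

Against that height, the blind forecast of 47.0 kcal/mol for the barrier in electronic energy above the minimum at the reactant end of the path at B3LYP-D3(BJ)/def2-SVP in the gas phase was 5.7 kcal/mol too low.

Next, the position of the saddle point. The blind forecast that the transition state would be late does not hold: judged by how far the bond changes have come, the transition state is central.

Then I go past the top and look at the ring end. The question is how long N6-O7 is there and where the energy stands: 99% into the stretch of the path in which the bonds change, the electronic energy at B3LYP-D3(BJ)/def2-SVP in the gas phase stands at 43.0 kcal/mol above the minimum at the reactant end of the path; N6-O7 is 1.59 Å long (bond order 0.87).

That leaves the number of stages between the two ends: the blind forecast that the path would run in one stage holds: the path runs in one stage.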